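`CC(=O)[C:4](C)=[N+:6]=[N-:8].N#CC[N:7]=[CH2:3]`

Straight from the drawing: the diazo carbon C4 carries an acetyl group and a methyl group, the imine carbon C3 is an unsubstituted methylene end, and the imine nitrogen N7 carries a cyanomethyl group, in `CC(=O)[C:4](C)=[N+:6]=[N-:8].N#CC[N:7]=[CH2:3]>>CC(=O)[C@@:4]1(C)[N:6]=[N:8][N:7](CC#N)[CH2:3]1`. As drawn, from left to right, this step is a 1,3-dipolar cycloaddition of a diazo compound to an imine.

On the left stand two open-chain molecules: the diazo compound `CC(=O)[C:4](C)=[N+:6]=[N-:8]`, with a formal plus on N6 and a formal minus on the end nitrogen N8, and the imine `[CH2:3]=[N:7]CC#N`. On the right stands one molecule, `CC(=O)[C@:4]1(C)[CH2:3][N:7](CC#N)[N:8]=[N:6]1`, a five-membered ring running C4, N6, N8, N7, C3 and back to C4. Two bonds form: C4-C3 forms between the diazo carbon and the methylene carbon, and N8-N7 forms between the end nitrogen of the diazo unit and the imine nitrogen. C4-N6 drops to a single bond, and C3-N7 drops to a single bond as well. No bond breaks outright. The formal charges on N6 and N8 are gone on the right. C4 is a stereocentre in the product, drawn as one configuration, and neither reactant has a stereocentre.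

The class is one in which two molecules become one; the two reaction energies told here are taken between the separate, relaxed molecules of the two sides, as the product side's energy less the reactant side's; geometries, harmonic frequencies and energies are all computed at B3LYP-D3(BJ)/def2-SVP in the gas phase; 298.15 K, every species an ideal gas at 1 atm. The electronic reaction energy of this step, -21.1 kcal/mol, becomes -3.4 kcal/mol in free energy: the correction amounts to +17.7 kcal/mol. By itself the entropy term is +14.6 kcal/mol: of two molecules' translation and rotation only one molecule's is left in the product; the remaining +3.1 kcal/mol of the correction comes from zero-point energy and thermal enthalpy. Taking every class together, over 22,021 computed steps in which two molecules become one, none larger than 28 non-hydrogen atoms, the corrections have their median at +18.1 kcal/mol; +16.1 kcal/mol to +19.7 kcal/mol holds four in five; a step of an unknown class can go by this: add 18.1 kcal/mol to its electronic reaction energy, give or take 2.0 kcal/mol. That margin comes from the classes counted, most of them cycloadditions, and does not hold for every class: many steps that join two molecules add only about 15 kcal/mol. Counting this class alone, 68 steps give a median correction of +18.6 kcal/mol, four in five between +17.5 kcal/mol and +19.5 kcal/mol; the step told here stands inside that range. The class's rule gives a further step's reaction energy in free energy as its electronic reaction energy plus 18.6 kcal/mol, give or take 1.1 kcal/mol, that range's farthest reach from its median; it is the correction's spread that the margin measures: how accurate the reaction energy is at this level is another matter. This step by the coarser rule: -3.0 kcal/mol, against -3.4 kcal/mol from the calculation, a gap of 0.4 kcal/mol, inside that rule's margin of 2.0 kcal/mol. The class's rule, worked likewise: -21.1 kcal/mol plus 18.6 kcal/mol gives -2.5 kcal/mol, 0.9 kcal/mol from the computed -3.4 kcal/mol, inside the class's margin of 1.1 kcal/mol; of the two the rule by the count of molecules lands nearer.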